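Student: When this nitrile sulfide meets this imine, which bonds change, and how high is the barrier?

Tutor: Take it slowly, and look at what sits on the reacting atoms in the drawing: `CCC[C:9]#[N+:5][S-:6].CC/[CH:7]=[N:1]/C>>CCC[C:9]1=[N:5][S:6][N:1](C)[C@H:7]1CC`. On the left, C9 carries a propyl group and stands in a triple bond to N5, which bears the positive charge. N5 is bonded to S6, which bears the negative charge. In the imine, C7 carries an ethyl group and one hydrogen and is double-bonded to N1, and N1 carries a methyl group. So C9 and S6 stand at the two ends of a three-atom chain, and C7 and N1 are the two atoms of a double bond.

On the right, all of these groups are still in place. The product as drawn holds a five-membered ring. That ring runs through C9, N5, S6, N1 and C7, and S6 now links N5 to N1. Two bonds form, C9-C7 and S6-N1. C7-N1 drops to a single bond. C9-N5 is drawn triple on the left and double on the right.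

The step drawn here, read from left to right, is a 1,3-dipolar cycloaddition of a nitrile sulfide to an imine. This way round is one of two ways in which these two partners could add; calculation alone does not settle which way such partners take in an experiment.

Two things stay open: the height of the climb and the place of the transition state on the path. What follows is electronic energy at B3LYP-D3(BJ)/def2-SVP in the gas phase, with each barrier counted from the complex of the two partners, wherever nothing else is named. By bond order is meant the Wiberg bond order in the IAO basis.

Now watch C9-C7 and S6-N1, the pair of bonds that form. 24% of the way along the stretch of the path in which the bonds change, the electronic energy at B3LYP-D3(BJ)/def2-SVP in the gas phase lies 14.1 kcal/mol above the complex of the two partners; C9-C7 measures 2.31 Å (bond order 0.16), S6-N1 measures 2.72 Å (0.13).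

Where does the transition state lie along the formation of C9-C7 and S6-N1? The transition state lies at 40% of the stretch of the path in which the bonds change.

How high is the barrier to making C9-C7 and S6-N1? The climb comes out as a 16.8 kcal/mol barrier at B3LYP-D3(BJ)/def2-SVP in the gas phase, in electronic energy, above the complex of the two partners, and beside it stands a 21.1 kcal/mol barrier at ωB97M-V/def2-TZVP//B3LYP-D3(BJ)/def2-SVP in the gas phase, in electronic energy, above the complex of the two partners.

Is the transition state that joins C9 to C7 and S6 to N1 early or late? Early or late is judged here by the bond orders: on average the two forming bonds have come 35% of their way at the transition state (early under 40%, late over 60%), which makes it early; the place on the way, in per cent of the stretch, is a second measure. The path runs in one stage.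

Turn again to C9-C7 and S6-N1. 98% of the way along the stretch of the path in which the bonds change, the electronic energy at B3LYP-D3(BJ)/def2-SVP in the gas phase lies 15.2 kcal/mol below the complex of the two partners; C9-C7 measures 1.55 Å (bond order 0.95), S6-N1 measures 1.98 Å (0.85). From the point at 98% of that stretch the energy has 7.9 kcal/mol yet to fall to the minimum at the product end of the path. The calculation gives a -23.1 kcal/mol reaction energy at B3LYP-D3(BJ)/def2-SVP in the gas phase, in electronic energy, between the minima at the two ends of the path. This step's reaction energy is better taken from ωB97M-V/def2-TZVP, which on the same geometries gives -32.7 kcal/mol.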